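Student: If a paper quotes one barrier for this cycloaddition, how far does that number depend on the level named beside it?

Let us begin with the two molecules as they are drawn. The diene `Br/[CH:4]=[CH:3]/[CH:5]=[CH2:9]` carries a bromine atom on C4, one end of its four-carbon chain, while the other end, C9, is an unsubstituted methylene carbon. The aldehyde `CC(C)[CH:2]=[O:6]` has an isopropyl group on the carbonyl carbon C2, and its oxygen O6 bears nothing else. In the product `CC(C)[C@@H:2]1[CH2:9][CH:5]=[CH:3][C@H:4](Br)[O:6]1` a six-membered ring has closed, with bromine and isopropyl on the two carbons that flank the ring oxygen.

Reading the change from the drawings is then a matter of bookkeeping. C9-C2 forms and C4-O6 forms. Inside the diene, C9-C5 drops to a single bond and C3-C4 drops to a single bond, while C5-C3 rises to a double bond. The carbonyl bond C2-O6 drops to a single bond. At the saddle point the reacting atoms form a ring of six atoms, and its shape is endo.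

Now an energy is needed, and with it a convention: unless something else is named, an energy here is an electronic energy at B3LYP-D3(BJ)/def2-SVP in the gas phase, and a barrier is counted from the separated molecules. The saddle point and the minima on both sides were optimised at that level, and every other level is a single point on those structures. How high is the climb at the geometry's own level, and where does the product lie? The calculation finds a 21.4 kcal/mol barrier in electronic energy above the separated molecules at B3LYP-D3(BJ)/def2-SVP in the gas phase. For the whole step it comes to a -30.5 kcal/mol reaction energy in electronic energy between the separate, relaxed molecules of the two sides at B3LYP-D3(BJ)/def2-SVP in the gas phase.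

What do the other levels make of the same saddle point? Take them one after another. The next one yields a 22.8 kcal/mol barrier in electronic energy above the separated molecules at M06-2X/6-31G(d)//B3LYP-D3(BJ)/def2-SVP in the gas phase, and going from B3LYP-D3(BJ)/def2-SVP to M06-2X/6-31G(d)//B3LYP-D3(BJ)/def2-SVP, in electronic energy in the gas phase, raises the barrier, counted from the separated molecules, by 1.3 kcal/mol. Then the three levels that share the triple-zeta basis set. One of them has a 21.3 kcal/mol barrier in electronic energy above the separated molecules at PBE0-D3(BJ)/def2-TZVP//B3LYP-D3(BJ)/def2-SVP in the gas phase; here going from B3LYP-D3(BJ)/def2-SVP to PBE0-D3(BJ)/def2-TZVP//B3LYP-D3(BJ)/def2-SVP, in electronic energy in the gas phase, moves the barrier, counted from the separated molecules, by 0.1 kcal/mol, which counts as about the same. Its value for the step as a whole is a -32.1 kcal/mol reaction energy in electronic energy between the separate, relaxed molecules of the two sides at PBE0-D3(BJ)/def2-TZVP//B3LYP-D3(BJ)/def2-SVP in the gas phase. The two range-separated levels remain. With the one, we obtain a 27.3 kcal/mol barrier in electronic energy above the separated molecules at ωB97X-D/def2-TZVP//B3LYP-D3(BJ)/def2-SVP in the gas phase, and going from B3LYP-D3(BJ)/def2-SVP to ωB97X-D/def2-TZVP//B3LYP-D3(BJ)/def2-SVP, in electronic energy in the gas phase, raises the barrier, counted from the separated molecules, by 5.9 kcal/mol. With the other, the saddle point stands at a 25.8 kcal/mol barrier in electronic energy above the separated molecules at ωB97M-V/def2-TZVP//B3LYP-D3(BJ)/def2-SVP in the gas phase. As for its shift, going from B3LYP-D3(BJ)/def2-SVP to ωB97M-V/def2-TZVP//B3LYP-D3(BJ)/def2-SVP, in electronic energy in the gas phase, raises the barrier, counted from the separated molecules, by 4.4 kcal/mol.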